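`O=[N+]([O-])/[CH:4]=[CH:5]/[CH:3]=[CH2:6].O=[N+]([O-])[C:9]#[C:1]C(F)(F)F>>O=[N+]([O-])[C@@H:4]1[CH:5]=[CH:3][CH2:6][C:9]([N+](=O)[O-])=[C:1]1C(F)(F)F`

`CC/[CH:4]=[CH:5]/[CH:3]=[CH2:6].O=[N+]([O-])[C:9]#[C:1]C(F)(F)F>>CC[C@@H:4]1[CH:5]=[CH:3][CH2:6][C:9]([N+](=O)[O-])=[C:1]1C(F)(F)F`

One class holds both reactions shown: taken from left to right as drawn, either one is a Diels-Alder reaction with an alkyne as the dienophile.

The nitro member carries a nitro group on C4 of the diene, and the ethyl member carries an ethyl group there; that is the single change between the two drawings. On the left-hand side of each reaction stand two molecules. One is a chain of four carbons, C6, C3, C5 and C4, with double bonds C6-C3 and C5-C4 and a bare methylene end at C6. The other is the alkyne, the same molecule in both members: C9 and C1 are joined by a triple bond, C9 bears a nitro group and C1 a trifluoromethyl group. On the right-hand side stands one molecule with a ring of six atoms: C4, C5, C3, C6, C9 and C1. Two bonds are new there, C6-C9 and C4-C1, and they close the ring. No bond is lost outright. C6-C3 drops to a single bond, C5-C4 drops to a single bond, C3-C5 rises to a double bond, and the triple bond C9-C1 becomes a double bond. The changed group sits on C4 on both sides. On the left C4 is the end of the diene chain; on the right it is a ring carbon joined to C1. The group therefore stands directly on an atom whose bonds change.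

Lower means more negative or less positive, and a lower member is named only where the two differ by more than 1.0 kcal/mol; either member's reaction energy is a difference between the separate, relaxed molecules of the two sides: right-hand side less left-hand side; gas phase and electronic energy are common to the four reaction energies; the structures of reactants and products were optimised once, at B3LYP-D3(BJ)/def2-SVP, and both levels use them. At M06-2X/def2-TZVP, -77.9 kcal/mol is computed as the reaction energy of the nitro member, -83.8 kcal/mol as that of the ethyl member: the ethyl member is lower in reaction energy by 5.9 kcal/mol. The nitro member's reaction energy at ωB97M-V/def2-TZVP amounts to -81.0 kcal/mol, the ethyl member's to -86.0 kcal/mol: a difference of 5.0 kcal/mol, and the ethyl member lies lower. The ethyl member's reaction energy less the nitro member's equals the energy of an exchange on paper, in which the ethyl member's reaction runs forwards and the nitro member's backwards. The step from M06-2X/def2-TZVP to ωB97M-V/def2-TZVP changes the reaction energy of the nitro member by -3.1 kcal/mol and that of the ethyl member by -2.2 kcal/mol: the difference goes from -5.9 kcal/mol to -5.0 kcal/mol, a change of 0.9 kcal/mol. In this class, where 112 pairs of 157 reactions are counted, by size, reaction energies shift by 3.9 kcal/mol in the median and differences change by 0.2 kcal/mol; eight in ten differences change by no more than 0.5 kcal/mol; ranking is possible at M06-2X/def2-TZVP for 89 pairs: at ωB97M-V/def2-TZVP the ranking comes out the same in 83, opposite in none, too close to call in 6; this pair is one of the pairs counted for the class. If a pair is a new one of this class, the difference at ωB97M-V/def2-TZVP can be put equal to the one at M06-2X/def2-TZVP, a rule that is off by 0.5 kcal/mol or less eight times out of ten; the lower member stays the lower in 83 of 89 pairs that can be ranked; a difference changes by 0.2 kcal/mol in the median, a reaction energy on its own shifts by 3.9 kcal/mol: at least twice as much; whether either level is right in itself, these counts do not say. This pair: a change of 0.9 kcal/mol in the difference, outside the 0.5 kcal/mol that covers eight pairs in ten; and the ethyl member keeps the lower reaction energy from M06-2X/def2-TZVP to ωB97M-V/def2-TZVP.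

How often such an estimate holds was counted on some computed cases of the class; for further cases it may hold less often.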